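`C[C@:8]1(C2OCCO2)[CH2:4][N:5]1[N:3]=O`

Notes for later, nitrosoaziridine step. Two bonds have to break, C8-N5 and C4-N5, and both belong to the same ring. The drawing shows no new connection between atoms. The step as drawn: `C[C@:8]1(C2OCCO2)[CH2:4][N:5]1[N:3]=O>>C[C:8](C1OCCO1)=[CH2:4].O=[N+:3]=[N-:5]`. The step drawn here, read from left to right, is a cheletropic loss of nitrous oxide from an N-nitrosoaziridine.

Reading the left side: C8, C4 and N5 make a three-membered ring. C8 carries a methyl group and a five-membered ring with two oxygens, joined through the carbon that sits between those oxygens. C4 is a methylene carbon with two hydrogens. N5 carries N3 outside the ring, and N3 is double-bonded to an oxygen. C8 has four different groups on it, which makes it a stereocentre as drawn.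

Reading the right side: C8-C4 rises to a double bond, so the carbon part is now an alkene, with the methyl group and the oxygen ring still on C8. The alkene has no stereocentre. N5 starts with three bonds, to C8, C4 and N3, and on the right keeps only its link to N3. N5-N3 rises to a double bond, and N5, N3 and the oxygen leave as one three-atom molecule, with a positive charge drawn on N3 and a negative charge on N5. The oxygen stays on N3 throughout the drawing. None of the bonds in the oxygen ring changes as drawn. Both breaking bonds end at N5, and the carbons at their other ends differ: C8 carries two groups besides the three-membered ring, C4 only hydrogens.

The setting, unless another is named: electronic energy, B3LYP-D3(BJ)/def2-SVP, the gas phase, with a barrier measured from the minimum at the reactant end of the path. The bond orders are of Wiberg's kind, in the IAO basis.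

In the calculation, the bonds to watch are C8-N5 and C4-N5 at N5: once 2% of the stretch of the path in which the bonds change lies behind, the electronic energy at B3LYP-D3(BJ)/def2-SVP in the gas phase has come to 12.4 kcal/mol above the minimum at the reactant end of the path; C8-N5 measures 1.52 Å (bond order 0.86), C4-N5 measures 1.47 Å (0.94).

Where does the transition state lie? The transition state lies at 52% of the stretch of the path in which the bonds change.

Now C8-N5 and C4-N5 again, at N5: once 52% of the stretch of the path in which the bonds change lies behind, the electronic energy at B3LYP-D3(BJ)/def2-SVP in the gas phase has come to 24.6 kcal/mol above the minimum at the reactant end of the path; C8-N5 measures 2.00 Å (bond order 0.41), C4-N5 measures 1.59 Å (0.75).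

How high is that saddle point? The climb comes out as a barrier of 24.6 kcal/mol above the minimum at the reactant end of the path, in electronic energy at B3LYP-D3(BJ)/def2-SVP in the gas phase. Beside it stands a barrier of 28.4 kcal/mol above the minimum at the reactant end of the path, in electronic energy at ωB97M-V/def2-TZVP//B3LYP-D3(BJ)/def2-SVP in the gas phase.

Is this transition state early or late? Early or late is judged here by the bond orders: on average the two breaking bonds have come 39% of their way at the transition state (early under 40%, late over 60%), which makes it early; the place on the way, in per cent of the stretch, is a second measure.

Do C8-N5 and C4-N5 change together, or one after the other? Along the path C4-N5 lags behind C8-N5. C8-N5 is half changed at 49% of the stretch of the path in which the bonds change, and C4-N5 is half changed at 68% of that stretch. Along the path the bonds change in one stage.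

Finally, at 52% of the stretch of the path in which the bonds change, the path is not yet at its end: the energy there lies 52.3 kcal/mol above the minimum at the product end of the path. The whole step carries a reaction energy that comes to -27.7 kcal/mol between the minima at the two ends of the path, in electronic energy at B3LYP-D3(BJ)/def2-SVP in the gas phase.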